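`[RhH2+:5]<-1<-2(<-[OH]C)(<-[CH:1]([C@H]3CC(=O)c4cc(Cl)ccc4N3C(=O)OC)=[CH2:3]2)<-[P:4](c2ccccc2)(c2ccccc2)CCC[P:6]1(c1ccccc1)c1ccccc1>>[RhH+:5]<-1(<-[P:4](c2ccccc2)(c2ccccc2)CCC[P:6]1(c1ccccc1)c1ccccc1)([C@H:1]([C@@H]1N(c2ccc(cc2C(C1)=O)Cl)C(OC)=O)[CH3:3])<-[OH]C` C3-H5 forms, and Rh5-H5 and Rh5-C3 pass into an agostic contact. The step is a hydride shift from a cationic rhodium dihydride to the end carbon of a bound alkene. At the start Rh5 holds bis(diphenylphosphino)propane and methanol, beside a second hydride. C1 carries a ring holding a ketone and a carbamate on nitrogen. The source of energies and coordinates is OrbMol v2, a neural network potential. The alkene starts lined up with the bond from Rh5 to H5, so no turn is in the barrier. The complex is a cation with one charge, computed without a counterion. One arrangement of the ligands was computed.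

A blind forecast came first; it saw the kind of step, the drawing and a short note on the start, and no number. The forecaster took Rh5 for an electron-poor centre with labile hydrides and judged that little reorganisation was needed, so the step should be easy and downhill, with a weak side-on hold and a metal-hydrogen bond traded for a carbon-hydrogen bond and a metal-alkyl bond. With H5 going to C3 and the metal keeping C1, it foresaw a secondary alkyl bearing the bulky ring, and it charged a cost for that placement, as C1 was pressed against the phenyl groups of the wide chelate and the metal had to slip along the alkene towards the hindered carbon. The electron-withdrawing ring carbon was taken to help hydride delivery slightly, with no strong electronic push at C3. Methanol, a weak donor, was thought to keep the metal electrophilic and to loosen when crowding demanded it. The remaining hydride was held to keep the alkene hold weak and the starting form fairly high in energy. The forecast thus settled on a small barrier, pushed up slightly by crowding, and on an early to intermediate saddle point, with Rh5-H5 stretched only modestly while the hydrogen stayed partly attached to the metal.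

OrbMol v2 aims to copy ωB97M-V/def2-TZVPD; a small network taught at that level on similar steps corrected its electronic energies. Zero-point energy is not part of the electronic energies, while a hydrogen moves in this step. The scale is gas-phase electronic energy, from the first minimum. The step passes over a 3.9 kcal/mol barrier. The barrier belongs to one starting conformer. The guess for the barrier, 6.0 kcal/mol, ended up 2.1 kcal/mol too high. The end minus the start is -0.8 kcal/mol, too little to call one the lower. Rh5-H5 passes from 1.57 Å through 1.62 Å in the transition structure to 1.83 Å. For Rh5-H5 at the saddle the forecast was 1.67 Å, 0.05 Å too long. No length is given for C3-H5 at the saddle, where the method is less certain. In the product form C3-H5 reads 1.19 Å. The drawing leaves it out, but at the end H5 and C3 are still held by Rh5, an agostic contact. In the reactant form Rh5-C3 is 2.29 Å, at the saddle point 2.24 Å, in the product form 2.30 Å. At the transition state C1-C3 measures 1.42 Å; it is 1.37 Å in the reactant form and 1.49 Å in the product form. Rh5-C1 moves from 2.16 Å in the transition state to 2.06 Å in the product form. Rh5-P4 runs from 2.39 Å through 2.33 Å at the saddle to 2.24 Å, while Rh5-P6 is 2.26 Å in the reactant form, 2.31 Å at the saddle point and 2.36 Å in the product form. Just this step of the cycle was calculated.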